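`N#CC/[CH:3]=[CH:8]/[CH2:1][B:9](Cl)Cl`

The case is a small one, and the structures already say much. A boron atom, B9, carrying two chlorines, sits on C1, a methylene end. C1 is joined to C8, and C8 is double-bonded to C3, which bears a methylene group ending in the cyano group. The reaction as drawn is `N#CC/[CH:3]=[CH:8]/[CH2:1][B:9](Cl)Cl>>N#CC[C@H:3]([CH:8]=[CH2:1])[B:9](Cl)Cl`. In the product, B9 stands on C3, which keeps the cyano-bearing methylene group, and the double bond now lies between C8 and C1, at the end of the chain. B9-C3 forms, B9-C1 breaks, C1-C8 rises to a double bond and C8-C3 drops to a single bond. As drawn, from left to right, this step is a 1,3-borotropic shift of an allylboron compound.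

How high is the saddle point that separates these two structures, and which of the several possible numbers deserves the name of barrier? Any answer needs a convention: unless something else is named, an energy here is an electronic energy at ωB97M-V/def2-TZVP on geometries from B3LYP-D3(BJ)/def2-SVP in the gas phase and a barrier is counted from the reactant at its lowest located minimum. In those terms, the step has a 22.5 kcal/mol barrier above the reactant at its lowest located minimum, in electronic energy at ωB97M-V/def2-TZVP//B3LYP-D3(BJ)/def2-SVP in the gas phase.

The discussion can now move through the kinds of energy, one at a time. With the zero-point term included, the step has a 22.5 kcal/mol barrier above the reactant at its lowest located minimum, in electronic energy with zero-point energy at ωB97M-V/def2-TZVP//B3LYP-D3(BJ)/def2-SVP in the gas phase. The next kind gives a 21.8 kcal/mol barrier above the reactant at its lowest located minimum, in enthalpy at ωB97M-V/def2-TZVP//B3LYP-D3(BJ)/def2-SVP in the gas phase. Going from electronic energy to enthalpy at B3LYP-D3(BJ)/def2-SVP in the gas phase moves the barrier, counted from the reactant at its lowest located minimum, by 0.7 kcal/mol: the two values count as about the same. The harmonic free energy brings a 24.7 kcal/mol barrier above the reactant at its lowest located minimum, in free energy (harmonic, 1 atm) at ωB97M-V/def2-TZVP//B3LYP-D3(BJ)/def2-SVP in the gas phase. Going from electronic energy to free energy (harmonic, 1 atm) at B3LYP-D3(BJ)/def2-SVP in the gas phase raises the barrier, counted from the reactant at its lowest located minimum, by 2.2 kcal/mol. Treating the low modes after Grimme gives a 23.6 kcal/mol barrier above the reactant at its lowest located minimum, in free energy (low modes after Grimme, 1 atm) at ωB97M-V/def2-TZVP//B3LYP-D3(BJ)/def2-SVP in the gas phase.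

One choice remains within the free energy. The standard state of a free energy for a dissolved species is the reference concentration at which that species is taken to stand, whereas a gas is referred to a reference pressure. On the concentration scale, the harmonic treatment gives a 24.7 kcal/mol barrier above the reactant at its lowest located minimum, in free energy (harmonic, 1 M) at ωB97M-V/def2-TZVP//B3LYP-D3(BJ)/def2-SVP in the gas phase. The low-mode treatment on that scale gives a 23.6 kcal/mol barrier above the reactant at its lowest located minimum, in free energy (low modes after Grimme, 1 M) at ωB97M-V/def2-TZVP//B3LYP-D3(BJ)/def2-SVP in the gas phase.

From where is the climb counted? A single molecule rearranges here, so no complex of two partners enters the question. The path does, however, have a minimum of its own at its reactant end, and this offers a separate starting point. The step then has a 22.0 kcal/mol barrier above the minimum at the reactant end of the path, in electronic energy at ωB97M-V/def2-TZVP//B3LYP-D3(BJ)/def2-SVP in the gas phase.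

Where does the step lead? It ends at `C=C[C@@H](CC#N)B(Cl)Cl`. The step has a reaction energy of 2.0 kcal/mol between the minima at the two ends of the path, in electronic energy at ωB97M-V/def2-TZVP//B3LYP-D3(BJ)/def2-SVP in the gas phase. The geometry calculation yields a reaction energy of 1.9 kcal/mol between the minima at the two ends of the path, in electronic energy at B3LYP-D3(BJ)/def2-SVP in the gas phase.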